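Looking at `O(CC(F)(F)F)[C@]([NH+:9]1CCCC1)([O-:8])[C@@H]1CN(C(N1C(=O)[C@@H](N)C)=O)Cc1ccccc1.[c:1]1(=[O:4])cccc[nH:2]1>>C1CC[N:9]([C@@]([C@H]2N(C([C@@H](N)C)=O)C(=O)N(Cc3ccccc3)C2)(OCC(F)(F)F)[OH:8])C1.[n:2]1[c:1]([OH:4])cccc1`, the forecaster thought of two separated charges on neighbouring atoms of one tetrahedral centre. The forecaster reasoned that such charges would be very poorly stabilised in the gas phase.

The drawing shows a proton relay through 2-pyridone that turns a zwitterionic tetrahedral adduct into the neutral one.

What do the structures themselves show? In the substrate one carbon carries O8 with its negative charge and N9 with its positive charge and H9. That carbon also bears the trifluoroethoxy group. The pyridone holds H2 on N2 and O4 on C1. Two bonds form, O8-H2 and H9-O4, and two break, N9-H9 and N2-H2. O4-C1 drops to a single bond. In the products O8 and N9 are neutral, and the pyridine ring carries O4 as a hydroxyl group.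

How high should the barrier be? The forecaster pictured the reactant as a high-lying, shallow minimum. It reasoned that losing the charges would release a great deal of energy, even after paying for the hydroxypyridine tautomer, which it mistook for the less favoured one (in the gas phase the free hydroxypyridine is slightly favoured). An early, low barrier should come with that. The forecaster thought the cost would lie mainly in a small reorganisation of heavy atoms.

Where should the two protons sit at the transition state? The forecaster judged O8 the strongest base present, and it thought the proton on N2 fairly acidic. It expected a concerted but asynchronous transfer with H2 as the more advanced proton. H2 should sit essentially on O8, only slightly stretched beyond a normal hydroxyl bond. The forecaster reasoned that charge developing on O4 would then pull H9 off N9. H9 should stand around the midpoint, with the H9-O4 distance clearly stretched.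

What comes out of the calculation?

Both energies and geometries come from the neural network potential OrbMol v2. The measure is gas-phase electronic energy, from the minimum on the reactant side; at the start of the path the molecules form one complex.

The step carries a reaction energy of 0.3 kcal/mol from the first minimum to the last, where the products lie together as one complex. At this level, and between these minima, the large release of energy that the forecaster expected does not appear. The climb to the saddle point comes out as a 5.1 kcal/mol barrier, and the blind forecast of 2.5 kcal/mol for the barrier ended up 2.6 kcal/mol too low. The barrier counts from one conformer and arrangement of the partners, and a lower one is not ruled out.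

Now the geometry, beginning with H2. Wiberg bond orders come from GFN2-xTB. The saddle point shows O8-H2 measuring 1.15 Å in the transition structure, and the forecast of 1.05 Å for O8-H2 was 0.10 Å too short. The product has an O8-H2 length of 0.99 Å at the path's end. On the side of N2, the reactant has N2-H2 of length 1.05 Å at the reactant end, and the saddle point has N2-H2 measuring 1.35 Å at the saddle point. The bond orders of H2 at the transition state are an O8-H2 bond order of 0.50 and an N2-H2 bond order of 0.36.

The remaining question concerns H9. The reactant has an N9-H9 distance of 1.05 Å at the reactant end of the path, and the saddle point has N9-H9 of length 1.10 Å at the saddle point. N9-H9 at the saddle, 1.10 Å, is shorter than N2-H2, 1.35 Å. The bond orders around H9 and O4 at the saddle point are an N9-H9 bond order of 0.68 in the transition structure, an H9-O4 bond order of 0.21 and an O4-C1 bond order of 1.37. The product has H9-O4 at 1.01 Å at the product end of the path. The saddle point shows H9-O4 of length 1.46 Å at the saddle, and the guess of 1.35 Å for H9-O4 turned out 0.11 Å too short. The potential was built to copy ωB97M-V with def2-TZVPD. The energy of the saddle point was lowered by three tenths of a kcal/mol, to agree with DFT on related steps. Electronic energies hold no zero-point energy, and a hydrogen moves in this step.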